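`[H]/N=C/[N+:8](N)([O-:3])[C:4](N)=O`

Let me start with the ring in which the bonds change. At the saddle point the reacting atoms form a ring of three: N8, C4 and O3. I read the rest off the drawn structures.

The reactant is `[H]/N=C/[N+:8](N)([O-:3])[C:4](N)=O`. N8 carries a formal positive charge and has four neighbours: the imine carbon, an amino group, O3 and C4. O3 carries the formal negative charge and is bonded to N8 alone. C4 is the carbonyl carbon of a carbamoyl group, with its own amino group and its own doubly bonded oxygen.

The product is `[H]/N=C/[N:8](N)[O:3][C:4](N)=O`. Here O3 stands between N8 and C4. Both formal charges are gone. Two bonds change. C4-O3 forms. N8-C4 breaks. The bond between N8 and O3 is drawn single on both sides, and I leave it alone. So the carbamoyl group moves from nitrogen to the neighbouring oxygen, and the whole step reads `[H]/N=C/[N+:8](N)([O-:3])[C:4](N)=O>>[H]/N=C/[N:8](N)[O:3][C:4](N)=O`.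

Now I need an energy, and an energy needs a convention. I fix it once: barriers are counted from the minimum at the reactant end of the path; unless something else is named they are given in electronic energy, in the gas phase, at B3LYP-D3(BJ)/def2-SVP. The saddle point and the minima on both sides were optimised at that level. Every other level is a single point on those structures.

What is open? How high is the climb to the three-membered ring? How does the number move when I keep the structures and change the level? I take the other levels in the order of their names and ask about the shifts before the barriers.

I begin with the level that differs in its name only by the missing dispersion term. The calculation gives a clear statement: in electronic energy in the gas phase, the change from B3LYP-D3(BJ)/def2-SVP to B3LYP/def2-SVP//B3LYP-D3(BJ)/def2-SVP moves the barrier, counted from the minimum at the reactant end of the path, by 0.8 kcal/mol, which counts as about the same.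

Next I change to the second level, with another basis set as well. According to the calculation, in electronic energy in the gas phase, the change from B3LYP-D3(BJ)/def2-SVP to M06-2X/def2-TZVP//B3LYP-D3(BJ)/def2-SVP moves the barrier, counted from the minimum at the reactant end of the path, by 0.6 kcal/mol, which counts as about the same.

Then the third level. According to the calculation, in electronic energy in the gas phase, the change from B3LYP-D3(BJ)/def2-SVP to ωB97M-V/def2-TZVP//B3LYP-D3(BJ)/def2-SVP moves the barrier, counted from the minimum at the reactant end of the path, by 0.0 kcal/mol, which counts as about the same.

Those are the shifts. Now the barriers themselves, in the same order. As the calculation has it, keeping the structures of the saddle point and of the minima on both sides as B3LYP-D3(BJ)/def2-SVP gave them, the barrier in electronic energy above the minimum at the reactant end of the path in the gas phase is 15.8 kcal/mol at B3LYP-D3(BJ)/def2-SVP, 15.0 kcal/mol at B3LYP/def2-SVP, 15.2 kcal/mol at M06-2X/def2-TZVP and 15.8 kcal/mol at ωB97M-V/def2-TZVP.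

One question is left. What does the step release or cost between its two minima? I start at the geometry's own level, where the calculation gives a reaction energy in electronic energy between the minima at the two ends of the path at B3LYP-D3(BJ)/def2-SVP in the gas phase that comes to -29.3 kcal/mol. Next the calculation gives a reaction energy in electronic energy between the minima at the two ends of the path at B3LYP/def2-SVP//B3LYP-D3(BJ)/def2-SVP in the gas phase that comes to -30.2 kcal/mol. For the second of the other levels it gives a reaction energy in electronic energy between the minima at the two ends of the path at M06-2X/def2-TZVP//B3LYP-D3(BJ)/def2-SVP in the gas phase that comes to -27.0 kcal/mol. For the third it gives a reaction energy in electronic energy between the minima at the two ends of the path at ωB97M-V/def2-TZVP//B3LYP-D3(BJ)/def2-SVP in the gas phase that comes to -26.1 kcal/mol.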